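`C[N+:5](C)([C@@H:2](CCCC#N)[CH3:3])[O-:7]`

What exactly changes in this step, atom by atom, and what is each molecule on its two sides?

Begin with the groups on the reacting atoms. N5 carries a positive formal charge and four substituents: two methyl groups, the negatively charged oxygen O7, and the carbon C2. C2 bears one hydrogen and a chain of three methylene groups that ends in a cyano group. Next to C2 stands C3, a methyl carbon, and H3 is one of its hydrogens. Here is the step as drawn: `C[N+:5](C)([C@@H:2](CCCC#N)[CH3:3])[O-:7]>>N#CCCC[CH:2]=[CH2:3].C[N:5](C)[OH:7]`.

The step drawn here, read from left to right, is a Cope elimination.

The left side is one molecule, an amine oxide. The right side holds two neutral molecules: the alkene `[CH2:3]=[CH:2]CCCC#N`, which has a cyano group at one end of its chain and a double bond at the other, and the hydroxylamine `C[N:5](C)[OH:7]`. The H3-O7 bond forms. The C3-H3 bond breaks, and the C2-N5 bond breaks. H3 passes from C3 to O7, where it completes the hydroxyl group of the hydroxylamine. C2-C3 rises to a double bond, with C3 as a methylene end. C2 is a stereocentre on the left side, and on the right side it is an alkene carbon with one hydrogen.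

The comparison is of electronic energies in the gas phase; by reaction energy is meant the difference between the separate, relaxed molecules of the two sides; the two levels differ in how the energy is computed, not in the structures: the geometries are those of B3LYP-D3(BJ)/def2-SVP.

The reaction energy of this step is 7.4 kcal/mol at B3LYP-D3(BJ)/def2-SVP, 5.1 kcal/mol at B3LYP-D3(BJ)/def2-TZVP; that is a shift of -2.3 kcal/mol.

In this class, with 81 steps counted, the shift has its median at -3.1 kcal/mol; -4.4 kcal/mol to -2.0 kcal/mol holds eight of ten; this step, one of those counted, lies inside that span.

On a further step of the class, the estimate of the reaction energy at B3LYP-D3(BJ)/def2-TZVP is the value at B3LYP-D3(BJ)/def2-SVP less 3.1 kcal/mol, allowing 1.3 kcal/mol (how far that span reaches from its median); the margin is on the shift between the two levels alone, not on how accurate either level is.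

Applied to this step, the rule turns 7.4 kcal/mol into 4.3 kcal/mol (less 3.1 kcal/mol), against 5.1 kcal/mol at B3LYP-D3(BJ)/def2-TZVP; the two values lie 0.8 kcal/mol apart, inside the margin; the rule aside, 2.3 kcal/mol separates the value at B3LYP-D3(BJ)/def2-SVP from the value at B3LYP-D3(BJ)/def2-TZVP.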